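`[H]/N=C/[NH:5][CH2:4][NH:1][CH:6]=O`

The bonds to reckon with are N5-C6, N1-C6, C4-N5 and C4-N1, all within the one molecule on the left of `[H]/N=C/[NH:5][CH2:4][NH:1][CH:6]=O>>[NH:1]=[CH2:4].[H]/N=C/[NH:5][CH:6]=O`. The class of this step gathers steps that start from one molecule, drawn from a public data set and recomputed alike, in each of which, as here, a carbon-nitrogen bond forms, two carbon-nitrogen bonds break and a carbon-nitrogen single bond becomes a double bond. Of a structure only the changing bonds, and which of them have an atom in common, decide on membership; 10 non-hydrogen atoms is the largest member's size. The starting material is an open chain with three nitrogens. At one end an imine nitrogen with its hydrogen is double-bonded to a carbon bearing one hydrogen, and that carbon is joined to N5. N5 carries one hydrogen and is joined to the methylene carbon C4, which links on to N1. N1 carries one hydrogen and the formyl group, whose carbon is C6 and which makes that end an amide. The formyl carbon C6 has to move from N1 to N5: N1-C6 breaks and N5-C6 forms as a new bond. C4 parts from N5 as C4-N5 breaks, and C4-N1 rises to a double bond. At the saddle point the reacting atoms N1, C4, N5 and C6 form a ring of four atoms. The products are `[CH2:4]=[NH:1]`, where N1 with its hydrogen is double-bonded to C4 with its two hydrogens, and `[H]/N=C/[NH:5][CH:6]=O`, where the formyl carbon C6 is now bound to N5. Electronic energies in the gas phase, barriers from the minimum at the reactant end of the path; both levels on geometries from B3LYP-D3(BJ)/def2-SVP. From B3LYP-D3(BJ)/def2-SVP to ωB97M-V/def2-TZVP this step's barrier goes from 69.4 kcal/mol to 70.4 kcal/mol: by +1.0 kcal/mol. The 162 steps of its class computed alike show +0.1 kcal/mol in the median for that change, eight of ten between -2.4 kcal/mol and +4.5 kcal/mol: this step lies inside that span. The class's median move, +0.1 kcal/mol, is small: what counts on a next step of this class computed alike is the allowance: the barrier at B3LYP-D3(BJ)/def2-SVP with the median added came within 4.4 kcal/mol of the barrier at ωB97M-V/def2-TZVP in eight of ten or more of these steps. Taken as it is, this step's barrier at B3LYP-D3(BJ)/def2-SVP misses the one at ωB97M-V/def2-TZVP by 1.0 kcal/mol; with the median added the sum reads 69.5 kcal/mol and misses by 0.9 kcal/mol: within the allowance. This step is itself among the 162 steps counted.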